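Student: When somebody quotes the barrier for this cycloaddition, which number do they mean?

Tutor: Let us begin with the structures, `C[Si](C)(C)[N:9]=[N+:2]=[N-:7].C[CH:4]=[CH2:3]>>C[Si](C)(C)[N:9]1[N:2]=[N:7][C@@H:4](C)[CH2:3]1`. In the azide `C[Si](C)(C)[N:9]=[N+:2]=[N-:7]` the trimethylsilyl group sits on N9, the middle nitrogen N2 carries the formal positive charge, and the terminal N7 carries the negative one. In propene, `[CH2:3]=[CH:4]C`, the methyl group sits on C4, while C3 is the plain methylene end. The silylated nitrogen meets the methylene carbon, and N9-C3 forms. The terminal nitrogen meets the methyl-bearing carbon, and N7-C4 forms. C3-C4 drops to a single bond, and so does N9-N2. The product `C[C@H]1CN([Si](C)(C)C)N=N1` is a ring of five atoms as drawn.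

That leaves the questions you are really asking. How high is the saddle point, and counted from where? How does the number change when the same geometries are handed to another level of theory?

A convention comes before any energy: unless something else is named, an energy here is an electronic energy at ωB97M-V/def2-TZVP on geometries from B3LYP-D3(BJ)/def2-SVP in the gas phase, and a barrier is counted from the separated molecules. With that convention in place, the calculation gives a barrier in electronic energy above the separated molecules at ωB97M-V/def2-TZVP//B3LYP-D3(BJ)/def2-SVP in the gas phase that comes to 23.5 kcal/mol.

Now the starting point of the count. What does the same saddle point come to when the count begins at another place? With the other starting point, one finds a barrier in electronic energy above the complex of the two partners at ωB97M-V/def2-TZVP//B3LYP-D3(BJ)/def2-SVP in the gas phase that comes to 27.0 kcal/mol. For the level that supplied the geometries, counted from the complex of the two partners the barrier in electronic energy at B3LYP-D3(BJ)/def2-SVP in the gas phase is 5.2 kcal/mol higher than counted from the separated molecules. Keep basis-set superposition in mind: with a double-zeta basis, partners that sit close use each other's basis functions, so the complex and the saddle point both come out a few kcal/mol too low relative to the separated molecules.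

Next, the level of theory. The atoms stay where they are, and only the energy is evaluated anew: keeping the structures of the saddle point and of the minima on both sides as B3LYP-D3(BJ)/def2-SVP gave them, the barrier in electronic energy above the separated molecules in the gas phase is 17.8 kcal/mol at B3LYP-D3(BJ)/def2-SVP, 25.7 kcal/mol at M06-2X/def2-TZVP, 20.5 kcal/mol at PBE0-D3(BJ)/def2-TZVP, 21.7 kcal/mol at ωB97X-D/def2-SVP and 23.5 kcal/mol at ωB97M-V/def2-TZVP. Each of these can also be quoted as a shift against the geometry's own level. For one of them, going from B3LYP-D3(BJ)/def2-SVP to PBE0-D3(BJ)/def2-TZVP//B3LYP-D3(BJ)/def2-SVP, in electronic energy in the gas phase, raises the barrier, counted from the separated molecules, by 2.7 kcal/mol. For another, going from B3LYP-D3(BJ)/def2-SVP to ωB97X-D/def2-SVP//B3LYP-D3(BJ)/def2-SVP, in electronic energy in the gas phase, raises the barrier, counted from the separated molecules, by 3.9 kcal/mol. And for a third, going from B3LYP-D3(BJ)/def2-SVP to M06-2X/def2-TZVP//B3LYP-D3(BJ)/def2-SVP, in electronic energy in the gas phase, raises the barrier, counted from the separated molecules, by 7.9 kcal/mol.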